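What has to happen for `[C-:3]#[O+:6].[H]/N=[C:2](\C#N)[N:4](C)C>>[H]/N=[C:2](\C#N)[C:3](=[O:6])[N:4](C)C` to run, and how firmly can I state its barrier when I pass from one kind of calculation to another?

C3-C2 and N4-C3 have to form, and N4-C2 has to break. This step is classed by the bonds that change in it: a carbon-carbon bond forms, a carbon-nitrogen bond forms, a carbon-nitrogen bond breaks and a carbon-oxygen triple bond becomes a double bond; the other members are steps that start from two molecules, taken from a public data set and computed anew, that share this pattern. For the class it counts which bonds change and which of them share an atom, nothing else in the molecules; no member has more than 10 non-hydrogen atoms.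

Take the two molecules in turn. Carbon monoxide is a diatomic with C3 joined to O6 by a triple bond; as drawn, C3 carries the formal negative charge and O6 the formal positive one. Its partner is built around C2. This carbon has three neighbours: a nitrogen bearing one hydrogen, joined by a double bond; the carbon of a cyano group, joined by a single bond; and N4, also joined by a single bond. N4 itself carries two methyl groups. The incoming carbon has to end up between C2 and N4, which are neighbours at the start. At the saddle point three of the four labelled atoms, C2, C3 and N4, form a ring, and O6 lies outside it. What is new in the product is a carbonyl group at C3: C3 bears O6 by a double bond, and C2 and N4 each hold C3 as a neighbour, with the formal charges gone.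

Electronic energies in the gas phase, barriers from the separated molecules; both levels on geometries from B3LYP-D3(BJ)/def2-SVP. This step's barrier reads 73.2 kcal/mol at M06-2X/def2-TZVP and 74.4 kcal/mol at ωB97M-V/def2-TZVP, a move by +1.2 kcal/mol. Eight of ten of the 68 steps of its class computed alike show a move between -0.4 kcal/mol and +1.3 kcal/mol, with a median of +0.5 kcal/mol: this step lies inside that span. In the median the class hardly moves, by +0.5 kcal/mol: what matters is the allowance; for a next step of this class computed alike, add the class's median to its barrier at M06-2X/def2-TZVP and allow 0.9 kcal/mol either way for the barrier at ωB97M-V/def2-TZVP: it held in eight of ten or more of these steps. Taken as it is, this step's barrier at M06-2X/def2-TZVP misses the one at ωB97M-V/def2-TZVP by 1.2 kcal/mol; adding the median gives 73.7 kcal/mol and leaves 0.7 kcal/mol: within the allowance. This step is one of the 68 steps counted.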